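`CC[C:4](=[CH2:2])[CH2:6][O:3][C:8](C)=[S:9]`

Start with the ring of six atoms where the bonds change: S9, C8, O3, C6, C4 and C2. The step as drawn is `CC[C:4](=[CH2:2])[CH2:6][O:3][C:8](C)=[S:9]>>CC[C:4]([CH2:2][S:9][C:8](C)=[O:3])=[CH2:6]`. The step drawn here, read from left to right, is a [3,3] rearrangement of an O-allylic thiono compound to the S-allylic thiolo compound, drawn as one step.

Reading the two sides: S9-C2 forms and O3-C6 breaks. In the same step C8-O3 rises to a double bond, S9-C8 drops to a single bond, C6-C4 rises to a double bond and C4-C2 drops to a single bond. Groups on the ring: a methyl group on C8, an ethyl group on C4, and C2 and C6 are both methylene ends.

Open questions for later me. Is there an intermediate between the breaking and the forming? Which bond moves first? Where does the saddle point lie between the two ends? How high is it?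

The intermediate goes first: the path runs in one stage, through a chair transition state. The optimised saddle geometry has 2.62 Å for S9-C2 and 1.91 Å for O3-C6 at the transition state. For scale, take O3-C6 measuring 1.44 Å at the reactant end of the path and S9-C2 measuring 1.84 Å at the product end of the path.

Lengths alone give no progress, so on to bond orders. The charges are IAO charges and the bond orders are of Wiberg's kind, in the IAO basis, at B3LYP-D3(BJ)/def2-SVP. O3-C6 stands at 53% of its change in bond order at the transition state, and S9-C2 stands at 28% of its change in bond order. As for the sequence, along the path O3-C6 changes before S9-C2. Around C8 the ring carries a bond order of 1.42 for C8-O3 at the transition state and a bond order of 1.43 for S9-C8. Around C4 it carries a bond order of 1.32 for C6-C4 and a bond order of 1.56 for C4-C2. On average the two forming and breaking bonds stand at 40% of their change in bond order, and the saddle point is central.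

What happens to the charge on O3 while O3-C6 stretches? The calculation places a charge of -0.30 e on O3 at the reactant end of the path beside a charge of -0.40 e on O3 at the transition state.

Now the energies: how high is the saddle point, and where does the step end? Energies are given in electronic energy with zero-point energy at ωB97M-V/def2-TZVP//B3LYP-D3(BJ)/def2-SVP in the gas phase and a barrier is counted from the minimum at the reactant end of the path, unless something else is named. The climb to the chair costs a barrier that comes to 31.9 kcal/mol above the minimum at the reactant end of the path, in electronic energy with zero-point energy at ωB97M-V/def2-TZVP//B3LYP-D3(BJ)/def2-SVP in the gas phase. The step closes with a reaction energy of -14.2 kcal/mol between the minima at the two ends of the path, in electronic energy with zero-point energy at ωB97M-V/def2-TZVP//B3LYP-D3(BJ)/def2-SVP in the gas phase.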